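Start with the reactant, `C[C:1](=[O:6])/[CH:4]=[C:8](/c1ccoc1)[CH3:7]`. The carbonyl carbon C1 carries O6 and a methyl group, and its third neighbour is C4, a vinylic carbon with one hydrogen. C4 is double-bonded to C8, and C8 carries a furan ring and the methyl group C7, whose hydrogens include H7. The whole step as drawn is `C[C:1](=[O:6])/[CH:4]=[C:8](/c1ccoc1)[CH3:7]>>C/[C:1]([OH:6])=[CH:4]/[C:8](c1ccoc1)=[CH2:7]`.

As drawn, from left to right, this step is a [1,5] sigmatropic shift of hydrogen from a methyl group, cis to the carbonyl group, to the oxygen of an enone or enal, giving a dienol.

Which bonds change? H7 leaves C7 and ends on O6, so H7-C7 breaks and H7-O6 forms. In the same step C7-C8 rises to a double bond, C4-C1 rises to a double bond, C8-C4 drops to a single bond and C1-O6 drops to a single bond.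

What remains open is the energy. How high is the saddle point between these two structures? Is that height a single number, or does it change with the kind of energy quoted?

Unless something else is named, an energy here is an electronic energy at ωB97M-V/def2-TZVP on geometries from B3LYP-D3(BJ)/def2-SVP in the gas phase, and a barrier is counted from the reactant at its lowest located minimum. For the bare electronic energy, the step faces a 29.9 kcal/mol barrier at ωB97M-V/def2-TZVP//B3LYP-D3(BJ)/def2-SVP in the gas phase, in electronic energy, above the reactant at its lowest located minimum.

What does the zero-point energy do to that figure? With it included, the step faces a 27.1 kcal/mol barrier at ωB97M-V/def2-TZVP//B3LYP-D3(BJ)/def2-SVP in the gas phase, in electronic energy with zero-point energy, above the reactant at its lowest located minimum.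

Which figure belongs to enthalpy? The same saddle point carries a 26.4 kcal/mol barrier at ωB97M-V/def2-TZVP//B3LYP-D3(BJ)/def2-SVP in the gas phase, in enthalpy, above the reactant at its lowest located minimum.

And free energy? With all modes harmonic, the step has a 28.2 kcal/mol barrier at ωB97M-V/def2-TZVP//B3LYP-D3(BJ)/def2-SVP in the gas phase, in free energy (harmonic, 1 atm), above the reactant at its lowest located minimum.

Does the treatment of the low modes move it? With the low modes handled after Grimme, the calculation arrives at a 27.9 kcal/mol barrier at ωB97M-V/def2-TZVP//B3LYP-D3(BJ)/def2-SVP in the gas phase, in free energy (low modes after Grimme, 1 atm), above the reactant at its lowest located minimum.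

The standard state is the last choice to settle. The standard state of a free energy for dissolved species is the reference concentration at which every species is counted. On that reference, the harmonic treatment yields a 28.2 kcal/mol barrier at ωB97M-V/def2-TZVP//B3LYP-D3(BJ)/def2-SVP in the gas phase, in free energy (harmonic, 1 M), above the reactant at its lowest located minimum. The treatment of the low modes after Grimme yields a 27.9 kcal/mol barrier at ωB97M-V/def2-TZVP//B3LYP-D3(BJ)/def2-SVP in the gas phase, in free energy (low modes after Grimme, 1 M), above the reactant at its lowest located minimum.

Where does the step lead? The step shows a reaction energy of 10.7 kcal/mol at B3LYP-D3(BJ)/def2-SVP in the gas phase, in electronic energy, between the minima at the two ends of the path. The path has a reaction energy of 8.9 kcal/mol at ωB97M-V/def2-TZVP//B3LYP-D3(BJ)/def2-SVP in the gas phase, in electronic energy, between the minima at the two ends of the path.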